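`C1CC1[NH2+:1][BH3-:3].CC(C)[N:8]=[CH2:9]>>C1CC1[NH:1][BH2:3].CC(C)[NH:8][CH3:9]`

`C1CC1[NH2+:1][BH3-:3].COC[N:8]=[CH2:9]>>C1CC1[NH:1][BH2:3].COC[NH:8][CH3:9]`

One class holds both reactions shown: taken from left to right as drawn, either one is a transfer of two hydrogens from an amine borane to an imine.

In both the isopropyl member and the methoxymethyl member, the left-hand side holds the amine borane `[BH3-:3][NH2+:1]C1CC1`: N1 carries the three-membered carbon ring, H1 and a second hydrogen, and B3 carries H3 and two other hydrogens. N1 is drawn with a positive formal charge, B3 with a negative one. Beside it stands an imine with a double bond between N8 and its methylene end, C9: `C=NC(C)C` in the isopropyl member, `C=NCOC` in the methoxymethyl member.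

The right-hand side of both holds `[BH2:3][NH:1]C1CC1`, drawn without formal charges, with one hydrogen on N1 and two on B3. Beside it stands a secondary amine: `[CH3:9][NH:8]C(C)C` in the isopropyl member, `[CH3:9][NH:8]COC` in the methoxymethyl member. New on the right-hand side are H1-N8 and H3-C9; gone are H1-N1 and B3-H3. C9-N8 drops to a single bond, so C9 is a methyl group on N8.

The changed group is the one on N8, on both sides of each reaction, and N8 is an atom whose bonds change. The isopropyl group is joined to N8 through its central carbon, the methoxymethyl group through its methylene carbon, which puts the oxygen of the methoxymethyl group one carbon away from N8.

At neither level is a structure relaxed again: reactants and products stand as optimised at B3LYP-D3(BJ)/def2-SVP; right-hand side less left-hand side, taken between the separate, relaxed molecules of the two sides: that is either member's reaction energy; reaction energies are ranked with their signs, the more negative being the lower, and not ranked at 1.0 kcal/mol or less apart; what is compared throughout is the electronic reaction energy in the gas phase.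

The isopropyl member has a reaction energy of -30.4 kcal/mol at B3LYP/def2-SVP, the methoxymethyl member one of -32.8 kcal/mol; the difference comes to 2.4 kcal/mol, and the lower value belongs to the methoxymethyl member.

Taken at B3LYP-D3(BJ)/def2-SVP, the reaction energy is -29.7 kcal/mol in the isopropyl member's case and -32.1 kcal/mol in the methoxymethyl member's: the methoxymethyl member is lower in reaction energy by 2.4 kcal/mol.

Run the methoxymethyl member's reaction forwards and the isopropyl member's backwards, on paper: the energy of that exchange is the methoxymethyl member's reaction energy less the isopropyl member's.

From B3LYP/def2-SVP to B3LYP-D3(BJ)/def2-SVP, +0.7 kcal/mol is the shift of the isopropyl member's reaction energy and +0.7 kcal/mol that of the methoxymethyl member's; the difference is -2.4 kcal/mol both times: unchanged to the tenth.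

Within the class (152 counted pairs from 126 reactions), this change of level shifts a reaction energy by 0.3 kcal/mol and the difference within a pair by 0.2 kcal/mol, median sizes; in eight pairs out of ten the difference changes by at most 0.7 kcal/mol; for the 98 pairs that can be ranked at B3LYP/def2-SVP, the ranking at B3LYP-D3(BJ)/def2-SVP is the same in 90, reversed in none and too close to call in 8; this pair was itself counted for the class.

On a further pair from this class, carry the difference at B3LYP/def2-SVP over unchanged; eight times out of ten the difference at B3LYP-D3(BJ)/def2-SVP lies within 0.7 kcal/mol of that; in 90 of the 98 ranked pairs the lower member stays the same; single reaction energies are shifted more, but less than twice as much: 0.3 kcal/mol against 0.2 kcal/mol in the median; the accuracy of either level is not what these counts test.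

In this pair the difference is the same to the tenth at both settings, within the rule's 0.7 kcal/mol; the methoxymethyl member stays the lower member, at B3LYP/def2-SVP and at B3LYP-D3(BJ)/def2-SVP.

How often such an estimate holds was counted on some computed cases of the class; for further cases it may hold less often.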